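Take the drawing `NC(=[O:2])[c:4]1nnn(Cc2cc(Cl)c(C(=O)c3ccc(Cl)cc3)c(Cl)c2)[c:8]1[NH:3][C:6]([CH:1]1CC1)=[O:7]`, molecule A, and begin at the chlorophenyl ring at its far end. A ketone carbonyl joins that ring to a further benzene ring, which holds a chlorine on each side of the ketone. From there a methylene bridge leads to a ring nitrogen of a triazole. The triazole carbon C4 carries a primary carboxamide ending in O2, and its neighbour C8 carries N3, which holds H3 and the acyl carbon C6. C6 bears O7 and, through C1, a cyclopropane ring. Keep an eye on the bond C6-N3.

Now take `Fc1ccc(CC2CCN(C[CH2:12][C:13]([NH:9][c:15]3n[nH]c[cH:14]3)=[O:11])CC2)cc1`, molecule B, and begin at the fluorophenyl ring. A methylene links it to a piperidine ring, whose nitrogen starts a chain of methylene groups ending at C12. C12 meets the carbonyl carbon C13, which bears O11 and N9. N9 holds H9 and C15 of a pyrazole ring, with a ring nitrogen on one side of C15 and C14 on the other. Here the bond to watch is C13-N9.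

Each shows a rotation around the bond from carbon to nitrogen of an N-aryl amide. In both, a carbonyl carbon meets a nitrogen that holds a hydrogen and an aromatic ring carbon. They part company on either side of that bond: C6 bears a cyclopropane ring where C13 bears a methylene chain, and the neighbour of C8 carries the carboxamide, where C14 carries hydrogen alone. A neural network potential named OrbMol v2 supplied energies and structures.

Molecule A goes first. C8 and H3 of molecule A trade places: C8 is on the side of O7 at the start, H3 at the end. The dihedral angle O7-C6-N3-H3 of molecule A moves from about 155° through 116° at the transition state to about 20°, and the torsion angle O7-C6-N3-C8 of molecule A is about 5° at the start, -121° at the saddle point and about 160° at the end. At the transition state C6-N3 of molecule A comes to 1.46 Å; it is 1.38 Å at the start and 1.40 Å at the end. The total of the bond angles around N3 of molecule A is 355° at the start, about 335° at the saddle and 350° at the end. At the saddle point both groups on N3 of molecule A lean away from O7, one on each face of the carbonyl plane. C6-C1 of molecule A keeps the value 1.48 Å from start to end. The group joined through C8-N3 of molecule A turns as well: at the saddle point the tilt about C8-N3, counted from flat, of molecule A comes to about 55°; it is about 40° at the start and about 70° at the end. The distance H3···O2 of molecule A is 2.1 Å at the start, 2.2 Å in the transition structure and 3.2 Å at the end. Gas-phase electronic energy is meant, measured from the first minimum. The whole turn takes a climb of 13.5 kcal/mol to the saddle point for molecule A. Each barrier comes from one starting conformer only. The second minimum of molecule A sits 5.7 kcal/mol above the first. OrbMol v2 approximates ωB97M-V/def2-TZVPD.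

Molecule B comes next. C15 and H9 of molecule B trade places: C15 is on the side of O11 at the start, H9 at the end. The dihedral angle O11-C13-N9-H9 of molecule B goes from about 180° at the start to 62° in the transition state and to about 10° at the end, and the torsion angle O11-C13-N9-C15 of molecule B moves from about 0° through -62° at the saddle point to about 175°. C13-N9 of molecule B reads 1.45 Å in the transition structure, against 1.36 Å at the start and 1.37 Å at the end. The angle sum at N9 of molecule B is 360° at the start, about 335° at the transition state and 358° at the end. At the saddle point C15 and H9 of molecule B straddle the carbonyl plane and lean toward O11. C13-C12 of molecule B is 1.52 Å at the start, 1.50 Å in the transition structure and 1.52 Å at the end, and C13-O11 of molecule B is 1.22 Å at the start, 1.20 Å at the saddle point and 1.22 Å at the end. A turn about N9-C15 of molecule B comes with the motion: at the start the tilt about N9-C15, counted from flat, of molecule B is about 0°, at the saddle point about 45°, at the end about 55°. This turn reaches a saddle point 18.5 kcal/mol above the start for molecule B. One saddle point was located per molecule, and others may exist. Counted from the start, the final form of molecule B is 3.5 kcal/mol higher. Molecule B has the higher barrier, 5.0 kcal/mol above that of molecule A. Against that stand a return barrier of molecule A of 7.8 kcal/mol and a return barrier of molecule B of 15.0 kcal/mol. These are different molecules, so a gap in barrier need not come from the axis alone.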